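`[CH:9]#[N+:5][NH-:7].CC(=O)N[C:2](C)=[CH2:6]`

The ring of reacting atoms at the transition state has five members, C9, N5, N7, C6 and C2, and you can find each of them in the reaction as drawn: `[CH:9]#[N+:5][NH-:7].CC(=O)N[C:2](C)=[CH2:6]>>CC(=O)N[C@:2]1(C)[CH:9]=[N:5][NH:7][CH2:6]1`. Start on the left. What do you see there? A chain of three heavy atoms: C9 carries one hydrogen and a triple bond to N5, N5 bears a formal plus charge, and N7 carries one hydrogen and a formal minus charge. The two ends of that chain are C9 and N7. And the right-hand partner? Its reacting part is the carbon-carbon double bond C2-C6. C6 is a methylene end with two hydrogens. C2 carries a methyl group and the nitrogen of an acetamide group. Nothing changes within the acetamide group or the methyl group.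

Which atom joins which? Read the product. There C9 is bonded to C2 and N7 is bonded to C6, so C9-C2 and N7-C6 are the two new bonds, and they form in the same step. At the transition state, then, the left-hand partner gives three ring atoms and the right-hand partner gives two. What becomes of the multiple bonds? C9-N5 drops to a double bond, and C2-C6 drops to a single bond. Now count the hydrogens: C9 keeps one, N7 keeps one, C6 keeps two, and none moves between atoms. The product as drawn bears no formal charges. C2 has three neighbours in the alkene and four in the product: the methyl group, the amide nitrogen, C9 and C6. Those four are all different, and the product is drawn with one fixed configuration at C2. How high does the calculation place this saddle point?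

Energies are electronic, at B3LYP-D3(BJ)/def2-SVP; the barrier is counted from the complex of the two partners; each number in a solvent rests on single points at the gas-phase geometries and is set against the gas phase; 0.5 kcal/mol or less counts as about the same. For this step the calculation gives a barrier of 15.3 kcal/mol in the gas phase. The conductor-like model raises the barrier by 0.9 kcal/mol in acetonitrile and raises it by 0.5 kcal/mol in toluene: the second counts as about the same as in the gas phase. SMD raises the barrier by 0.5 kcal/mol in acetonitrile and raises it by 0.1 kcal/mol in toluene: both count as about the same as in the gas phase. The conductor-like model and SMD lie within 0.5 kcal/mol of each other in the barrier, for each solvent. Charges are IAO charges. The labelled atoms are C9, N5 and N7 of the three-atom chain and C2 and C6 of the alkene, and at them C9-C2 and N7-C6 form, C9-N5 drops to a double bond and C2-C6 drops to a single bond. The labelled atoms bear 0.30 e less charge, whatever its sign, at the transition state than at the reactant end of the path. Of every 100 steps computed alike whose labelled atoms bear over 0.10 e less charge, signs aside, at the transition state, acetonitrile in the conductor-like model lowers the barrier in 31, leaves it about the same in 36 and raises it in 33: this step is one of the 33 with the higher barrier; in SMD acetonitrile leaves this step's barrier about the same.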